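`N#Cc1cccc([C@H:6]2[CH:7]=[CH:1][CH2:5]2)c1>>N#Cc1cccc(/[CH:6]=[CH:7]/[CH:1]=[CH2:5])c1`

`c1ccc(C[C@H:6]2[CH:7]=[CH:1][CH2:5]2)cc1>>c1ccc(C/[CH:6]=[CH:7]/[CH:1]=[CH2:5])cc1`

The pair shown is made of two reactions of a single class: from left to right as drawn, an electrocyclic ring opening of a cyclobutene each time.

Both reactions share one core: a four-membered carbon ring, a cyclobutene, built from C5, C6, C7 and C1. On the left-hand side of each, the single bond C6-C5 closes the ring, C7-C1 is the ring's double bond, and C5 is the ring's methylene carbon. On the right-hand side of each, the ring is gone and the four carbons form an open chain in the order C6, C7, C1, C5, with C5 as a methylene end. Reading across, C6-C5 breaks, C6-C7 rises to a double bond, C1-C5 rises to a double bond, and C7-C1 drops to a single bond.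

The one group changed from member to member is the group on C6. On both sides of both reactions it sits on C6, directly on an atom whose bonds change. In the 3-cyanophenyl member, C6 carries a benzene ring directly, and the cyano group stands on that ring, meta to the carbon joined to C6. In the benzyl member, C6 carries a methylene that bears an unsubstituted benzene ring, so that ring stands one carbon removed from C6.

Neither the level nor the medium changes: each number is a reaction energy at B3LYP-D3(BJ)/def2-SVP in the gas phase; a difference of 1.0 kcal/mol or less is too close to call; above that, the lower reaction energy is the more negative or less positive one; neither kind of energy has structures of its own: structures and harmonic frequencies are those of B3LYP-D3(BJ)/def2-SVP; for both members the reaction energy is taken between the reactant and the product, each at its lowest located minimum, right-hand side less left-hand side; in the zero-point-corrected energy each molecule's electronic energy is raised by the zero-point energy of its harmonic vibrations.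

In electronic energy the 3-cyanophenyl member shows a reaction energy of -16.4 kcal/mol, the benzyl member one of -12.9 kcal/mol; the difference comes to 3.5 kcal/mol, and the lower value belongs to the 3-cyanophenyl member.

The 3-cyanophenyl member has a reaction energy of -17.0 kcal/mol in the zero-point-corrected energy, the benzyl member one of -13.8 kcal/mol, so that the 3-cyanophenyl member lies 3.2 kcal/mol lower.

On paper, the benzyl member's reaction forwards and the 3-cyanophenyl member's backwards add up to an exchange, whose energy is the benzyl member's reaction energy less the 3-cyanophenyl member's.

On going from electronic energy to the zero-point-corrected energy the reaction energy of the 3-cyanophenyl member shifts by -0.6 kcal/mol, the one of the benzyl member by -0.9 kcal/mol: the difference goes from +3.5 kcal/mol to +3.2 kcal/mol, a change of 0.3 kcal/mol.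

For this class the count runs over 177 pairs, which draw on 120 reactions: one reaction energy shifts by 0.8 kcal/mol and a pair's difference by 0.2 kcal/mol (median sizes); in eight pairs out of ten the difference changes by 0.3 kcal/mol at most; a lower member is named in electronic energy in 114 pairs; in the zero-point-corrected energy that member stays lower in 111, gives way in none, and the call is too close in 3; that count includes this pair.

On a further pair from this class, the difference in the zero-point-corrected energy can be put equal to the one in electronic energy, a rule that is off by 0.3 kcal/mol or less eight times out of ten; in 111 of the 114 ranked pairs the lower member stays the same; for a single reaction energy the median shift is 0.8 kcal/mol, two times the difference's 0.2 kcal/mol or more; agreement between the two settings is counted; the accuracy of the harmonic treatment is a separate matter.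

The rule, applied to this pair, misses by 0.3 kcal/mol, within the 0.3 kcal/mol allowed; the ranking is the same both times: the 3-cyanophenyl member lies lower in electronic energy and in the zero-point-corrected energy.

How often such an estimate holds was counted on some computed cases of the class; for further cases it may hold less often.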